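`[BH3-:6][NH3+:5].C1COC([C:9](C2CC2)=[O:1])O1>>[BH2:6][NH2:5].C1COC([C@@H:9](C2CC2)[OH:1])O1`

`[BH3-:6][NH3+:5].Brc1ccc([C:9](C2CC2)=[O:1])cc1>>[BH2:6][NH2:5].Brc1ccc([C@@H:9](C2CC2)[OH:1])cc1`

The two reactions shown share their class: either one, taken from left to right as drawn, is a transfer of two hydrogens from an amine borane to a carbonyl group.

The single change between the two reactions is the group on C9: the 1,3-dioxolan-2-yl member carries a 1,3-dioxolan-2-yl group there, the 4-bromophenyl member a 4-bromophenyl group. The left-hand side of each reaction holds two molecules. One is the amine borane, in which B6 bears three hydrogens, among them H6, and a formal negative charge, while N5 bears three hydrogens, among them H5, and a formal positive charge. The other is a ketone: C9 is double-bonded to O1 and also bears a cyclopropyl group and the varied group. The right-hand side also holds two molecules: an uncharged molecule in which B6 and N5 each bear two hydrogens, and a secondary alcohol in which C9 bears the former H6 and a hydroxy group made up of O1 and the former H5. In both members H5-O1 and H6-C9 form, H5-N5 and B6-H6 break, and C9-O1 drops to a single bond. On each side of each reaction the varied group is attached directly to C9, an atom whose bonds change. The ring oxygens of the 1,3-dioxolan-2-yl group and the bromine of the 4-bromophenyl group lie further off.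

Both reaction energies are defined alike: the difference between the separate, relaxed molecules of the two sides, with the left-hand side subtracted; the four numbers rest on the structures optimised at B3LYP-D3(BJ)/def2-SVP, on which the harmonic frequencies are computed at the same level; lower means more negative or less positive, and a lower member is named only where the two differ by more than 1.0 kcal/mol; only the kind of energy changes; level and medium stay B3LYP-D3(BJ)/def2-SVP and the gas phase; the zero-point-corrected energy of a molecule is its electronic energy together with what its harmonic vibrations hold at absolute zero.

The reaction energies in electronic energy are -21.4 kcal/mol (the 1,3-dioxolan-2-yl member) and -13.2 kcal/mol (the 4-bromophenyl member); the two differ by 8.2 kcal/mol, with the 1,3-dioxolan-2-yl member the lower.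

In the zero-point-corrected energy the reaction energy of the 1,3-dioxolan-2-yl member is -20.0 kcal/mol and that of the 4-bromophenyl member -12.4 kcal/mol, so that the 1,3-dioxolan-2-yl member lies 7.6 kcal/mol lower.

Run the 4-bromophenyl member's reaction forwards and the 1,3-dioxolan-2-yl member's backwards, on paper: the energy of that exchange is the 4-bromophenyl member's reaction energy less the 1,3-dioxolan-2-yl member's.

The step from electronic energy to the zero-point-corrected energy changes the reaction energy of the 1,3-dioxolan-2-yl member by +1.4 kcal/mol and that of the 4-bromophenyl member by +0.8 kcal/mol; the difference between the two changes by 0.6 kcal/mol, from +8.2 kcal/mol to +7.6 kcal/mol.

From 249 reactions of this class 271 pairs were formed and counted: by size, reaction energies shift by 1.5 kcal/mol in the median and differences change by 0.2 kcal/mol; eight in ten differences change by no more than 0.4 kcal/mol; of 198 pairs with a lower member in electronic energy, that member is still the lower in the zero-point-corrected energy in 186, the other one in none, and the call is too close in 12; that count includes this pair.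

If a further pair from the class is to be judged, take the difference as it stands in electronic energy and use that value in the zero-point-corrected energy: eight pairs out of ten stay within 0.4 kcal/mol; of the 198 ranked pairs the ranking survives in 186; one reaction energy alone shifts by 1.5 kcal/mol in the median, at least double the 0.2 kcal/mol of a difference; whether the harmonic treatment is right in itself, these counts do not say.

Held against that rule, this pair's difference changes by 0.6 kcal/mol, outside the rule's 0.4 kcal/mol; in electronic energy as in the zero-point-corrected energy, the lower reaction energy belongs to the 1,3-dioxolan-2-yl member.

How often such an estimate holds was counted on some computed cases of the class; for further cases it may hold less often.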